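`FC(F)(F)C=[C:6]=[O:9].C[C:7](F)=[C:5]=O`

A trifluoromethyl group on the carbon next to C6, and a methyl group with a fluorine atom on C7: these are the groups that the drawn reaction places at its reacting atoms, `FC(F)(F)C=[C:6]=[O:9].C[C:7](F)=[C:5]=O>>C[C@:7]1(F)/[C:6](=C/C(F)(F)F)[O:9][C:5]1=O`. As drawn, from left to right, this step is a [2+2] cycloaddition of two ketenes to a 4-alkylidene beta-lactone (the diketene type).

The molecule `FC(F)(F)C=[C:6]=[O:9]` is a chain of three cumulated atoms: a carbon that bears one hydrogen and the trifluoromethyl group, then C6, then O9. C6 carries a double bond to each neighbour and no other substituent. In `C[C:7](F)=[C:5]=O` the chain runs from C7 through C5 to an oxygen that has no label. C7 bears the methyl group and the fluorine atom and no hydrogen, and C5 carries a double bond to each neighbour.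

The two central carbons of these chains do not join each other. C6 bonds to C7, the substituted end of the other molecule, and C5 bonds to O9, the terminal oxygen of the other molecule. Two bonds form, C7-C6 and C5-O9. C7-C5 drops to a single bond, and C6-O9 drops to a single bond. The double bond from C6 to the carbon bearing the trifluoromethyl group stays in place, as does the double bond from C5 to its unlabelled oxygen. No atom leaves, and the product holds every atom of both molecules.

New in `C[C@:7]1(F)/[C:6](=C/C(F)(F)F)[O:9][C:5]1=O` is a four-membered ring of C7, C6, O9 and C5. C5 now bears the ring oxygen O9 beside its carbonyl oxygen, C6 bears an exocyclic double bond, and C7 is a stereocentre with its methyl group, its fluorine atom and two ring carbons. The drawing fixes one configuration at C7 and one geometry at the exocyclic double bond.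

On geometries from B3LYP-D3(BJ)/def2-SVP throughout: electronic energies in the gas phase, with barriers from the separated molecules. Between B3LYP-D3(BJ)/def2-SVP and ωB97M-V/def2-TZVP this step's barrier moves by +2.3 kcal/mol: from 8.7 kcal/mol to 11.0 kcal/mol. The class's own record, 266 steps computed alike: a median move of +2.4 kcal/mol, eight of ten from +0.7 kcal/mol to +3.4 kcal/mol: this step lies inside that span. The barrier at B3LYP-D3(BJ)/def2-SVP with the class's median added came within 1.7 kcal/mol of the barrier at ωB97M-V/def2-TZVP in eight of ten or more of these steps: allow for as much on a next step of the class. For this step too the sum came within the allowance: 11.1 kcal/mol, 0.1 kcal/mol from its barrier at ωB97M-V/def2-TZVP.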